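`CC(C)[C:8](C)=[C:4]=O.[CH2:3]=[O:7]`

Which bonds change in this step of a ketene and formaldehyde, and what reaction energy belongs to it? A methyl group and an isopropyl group sit on C8 of the ketene `CC(C)[C:8](C)=[C:4]=O`, and the neighbouring atom C4 carries the ketene oxygen. Formaldehyde `[CH2:3]=[O:7]` brings C3, which has two hydrogens and is doubly bonded to O7. The reaction as drawn is `CC(C)[C:8](C)=[C:4]=O.[CH2:3]=[O:7]>>CC(C)[C@@:8]1(C)[C:4](=O)[O:7][CH2:3]1`. The step drawn here, read from left to right, is a [2+2] cycloaddition of a ketene with a carbonyl compound to a beta-lactone. The product side holds one molecule, `CC(C)[C@:8]1(C)[CH2:3][O:7][C:4]1=O`, with a four-membered ring. Two bonds are new there. C8-C3 forms between the ketene carbon that bears the two alkyl groups and the formaldehyde carbon. C4-O7 forms between the carbonyl carbon of the ketene and the formaldehyde oxygen. C8-C4 drops to a single bond, and C3-O7 drops to a single bond. No pair of atoms bonded on the reactant side comes apart. C8 is a stereocentre in the product, drawn as a single enantiomer. Both reaction energies are differences between the separate, relaxed molecules of the two sides, product side less reactant side; everything here is at B3LYP-D3(BJ)/def2-SVP in the gas phase, the geometries and harmonic frequencies too; in this class two molecules become one; free energies are for ideal gases at 298.15 K, each species at 1 atm. For this step the calculation gives a reaction energy of -39.2 kcal/mol in electronic energy and of -21.0 kcal/mol in free energy: its correction is +18.2 kcal/mol. +14.3 kcal/mol is the entropy term by itself: two freely moving molecules have become one, which trades translation and rotation for vibration; beside the entropy term stands +3.9 kcal/mol of zero-point energy and thermal enthalpy. Over 22,021 computed steps of every class in which two molecules become one (up to 28 non-hydrogen atoms), +18.1 kcal/mol is the median correction, and from +16.1 kcal/mol to +19.7 kcal/mol lie four in five; so a step of no known class is estimated by its electronic reaction energy plus 18.1 kcal/mol, with 2.0 kcal/mol as the margin. The margin is too narrow for some kinds of joining, though, whose correction is only about 15 kcal/mol. Counting this class alone, 383 steps give a median correction of +18.2 kcal/mol, four in five between +17.1 kcal/mol and +19.0 kcal/mol; this step's own correction lies inside that range. To estimate the reaction energy in free energy of a further step of this class, add 18.2 kcal/mol to its electronic reaction energy and allow 1.1 kcal/mol, that range's farthest reach from its median; the margins told here describe the correction's spread, not the reaction energy's accuracy. The coarser rule, worked on this step, gives -21.1 kcal/mol where the calculation has -21.0 kcal/mol: 0.1 kcal/mol apart, inside the coarser rule's margin of 2.0 kcal/mol. With the class's median, -39.2 kcal/mol plus 18.2 kcal/mol, the estimate for this step, -21.0 kcal/mol, meets the computed value to the tenth; the nearer estimate is the class's.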